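Read the two molecules as drawn and ask what sits on or next to the atoms that react: `CC(=O)OC[C:2](=[C:1]=[O:3])[C:5](C)=[O:8].CO[C:4]#[CH:7]>>CO[c:4]1[o:8][c:5](C)[c:2](COC(C)=O)[c:1](=[O:3])[cH:7]1`. As drawn, from left to right, this step is a [4+2] cycloaddition of an alpha-oxoketene with an alkyne to a 4H-pyran-4-one.

What do you see on the ketene? C1 carries O3 by a double bond and is double-bonded to C2 as well. C2 bears no hydrogen: its two further substituents are an acetoxymethyl group and an acetyl group. The carbonyl carbon of that acetyl group is C5, its oxygen is O8, and C5 also carries a methyl group. And the other molecule? The alkyne has a methoxy group on C4 and a hydrogen on C7, with a triple bond between these two carbons.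

Which bonds must form? Two: O8-C4, from the acetyl oxygen to the methoxy-bearing carbon, and C1-C7, from the ketene carbon to the carbon with the hydrogen. The product ring has six atoms, and you can read them off in order: O8, C5, C2, C1, C7 and C4. What becomes of the bonds between them? O8-C5 drops to a single bond, C2-C1 drops to a single bond, and C5-C2 rises to a double bond. C4-C7, a triple bond in the alkyne, is a double bond in the product. In that product C4 carries two oxygens, the methoxy oxygen and the ring oxygen O8, and C1 is the ring's ketone carbon, standing between C2 and C7.

The level is B3LYP-D3(BJ)/def2-SVP throughout, and the kind of energy is electronic; no structure was relaxed in a solvent model: each such model acts on the gas-phase geometries as they are; as its zero a barrier has the separated molecules. For this step a barrier of 5.3 kcal/mol in the gas phase stands beside one of 6.9 kcal/mol in a conductor-like polarizable continuum model of toluene, and the shift is +1.6 kcal/mol. In the class as counted, 277 steps, a median shift of +1.4 kcal/mol is found, and a span of +0.8 kcal/mol to +1.8 kcal/mol for eight of ten; this step, itself counted, lies within that span. When a further step of the class is taken up, its barrier in the gas phase plus 1.4 kcal/mol stands for the one in the conductor-like model of toluene, the margin being 0.6 kcal/mol, the span's greatest distance from the median; the margin is on the shift alone, not on how true the continuum model is. With this step's own numbers the rule reads 5.3 kcal/mol plus 1.4 kcal/mol, or 6.7 kcal/mol, and the calculation in the conductor-like model of toluene has 6.9 kcal/mol, so that 0.2 kcal/mol lies between the two, inside the margin; had nothing been added, 1.6 kcal/mol would lie between the two.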